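Start with the groups you can read straight off the drawing: `C/[N:5]=[N+:4](\C)[N-:1]C.C[CH:3]=[CH2:8]>>C[N:5]1[N:4](C)[N:1](C)[C@@H:3](C)[CH2:8]1`. As drawn, from left to right, this step is a 1,3-dipolar cycloaddition of an azimine to an alkene. What sits at the reacting atoms? On the left you have a chain of three nitrogens, and each carries a methyl group. N5 is joined to N4 by a double bond, N4 bears a positive formal charge, and N1 bears a negative one. Its partner is propene, in which C3 carries a methyl group and C8 is a plain methylene end. What do you find on the right? One neutral molecule, a saturated ring of five atoms, made of three nitrogens and two carbons. Which bonds are new? There are two: N5-C8 joins one end of the nitrogen chain to the methylene end, and N1-C3 joins the other end to the carbon with the methyl group. And what is gone? No bond breaks outright, but N5-N4 drops to a single bond, and C8-C3 drops to a single bond. C3 is drawn in the product as a stereocentre of one defined configuration. Energies, geometries and harmonic frequencies alike come from B3LYP-D3(BJ)/def2-SVP, gas phase; both reaction energies are taken between the separate, relaxed molecules of the two sides, the reactant side's energy being taken off the product side's; in this class two molecules become one; 298.15 K, every species an ideal gas at 1 atm. This step has an electronic reaction energy of -28.8 kcal/mol; in free energy it stands at -11.1 kcal/mol: a correction of +17.7 kcal/mol. Two molecules end as one, so free motion has turned into vibration: the entropy term alone comes to +14.5 kcal/mol; beside the entropy term stands +3.2 kcal/mol of zero-point energy and thermal enthalpy. Taking every class together, over 22,021 computed steps in which two molecules become one, none larger than 28 non-hydrogen atoms, +18.1 kcal/mol is the median correction, and from +16.1 kcal/mol to +19.7 kcal/mol lie four in five; so a step of no known class is estimated by its electronic reaction energy plus 18.1 kcal/mol, with 2.0 kcal/mol as the margin. That count is mostly of cycloadditions, though, and a whole class of any kind can lie outside its margin, often at about 15 kcal/mol. Among 232 counted steps of this class the median correction is +19.0 kcal/mol; +17.4 kcal/mol to +19.8 kcal/mol holds four in five; this step's own correction lies inside that range. The reaction energy in free energy of a further step of this class is estimated by its electronic reaction energy plus 19.0 kcal/mol, the margin being 1.6 kcal/mol (how far that range reaches from its median); the two margins come from how far the corrections scatter; the error of the level itself is in neither. On this step the coarser rule gives -10.7 kcal/mol against -11.1 kcal/mol computed: 0.4 kcal/mol apart, inside the coarser rule's margin of 2.0 kcal/mol. Worked with the class's median, -28.8 kcal/mol plus 19.0 kcal/mol comes to -9.8 kcal/mol, 1.3 kcal/mol from the computed -11.1 kcal/mol, inside the class's margin of 1.6 kcal/mol; on this step the rule by the count of molecules is the closer of the two.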